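Study notes, ring closure of `C/C=C(N)\C(C)=C/O` to `CC1=C(N)C(C)C1O`, forecast against calculation.

The forecaster thought at once of a thermal electrocyclic closure of a conjugated diene. It pictured the chain of four carbons bending until the two terminal carbons meet, with the terminal carbons twisting in the same sense so that their orbitals could overlap across the new bond. The forecaster reasoned that such a closure should be costly, because a small ring has to be built and the conjugation of the open chain would be given up. It reasoned further that the hydroxyl group and the amino group would both push lone-pair density into the same diene, and mistakenly took this to mean that no polarisation across the chain should be there to ease the closure; in fact both groups polarise the diene towards its methyl-bearing terminal carbon. In the forecaster's view the conjugation of both heteroatoms with the diene would be lost on the way to the product (a mistake for the amino group, which stays conjugated, as an enamine, with the ring double bond), and the hydroxyl group would end as a plain alcohol on a saturated carbon. The methyl groups were expected to give no electronic help worth counting. The forecaster concluded that the product should sit above the reactant, and that the barrier should lie at the upper end of what closures of this kind ask for. It inferred that the transition state should lie on the product side of the path, and that the new bond should already be rather short there for a bond still in the making.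

What the drawings alone say, for my own bookkeeping. The labelled reaction is `C[C:2](=[CH:9]/O)/[C:7](N)=[CH:6]\C>>C[C:2]1=[C:7](N)[CH:6](C)[CH:9]1O`. C9 carries the hydroxyl group, C7 the amino group, and C2 and C6 each carry a methyl group. C9-C6 forms. C7-C6 drops to a single bond, C7-C2 rises to a double bond, C2-C9 drops to a single bond. The product is a cyclobutene, a ring of four carbons.

Now the computed geometry. The saddle point has the reacting atoms in a ring of four atoms and shows a single imaginary frequency of 544i cm-1. The closing contact comes out as C9-C6 at 2.27 Å at the transition state, on its way to C9-C6 at 1.58 Å at the product end of the path. On that distance, the blind forecast of 2.15 Å for C9-C6 at the transition state came out 0.12 Å too short, which counts as a hit.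

Next question: how far along are the bonds? A note on definitions: the charges are IAO charges and the bond orders are of Wiberg's kind, in the IAO basis, at B3LYP-D3(BJ)/def2-SVP. The optimised saddle point has C9-C6 with a bond order of 0.49 at the transition state. Along the old diene backbone it has C7-C6 with a bond order of 1.26, C7-C2 with a bond order of 1.41 and C2-C9 with a bond order of 1.28. In terms of progress, C9-C6 has made 50% of its change in bond order. As for the course of the path, the path runs in one stage. The blind forecast that the transition state would be late does not hold: the transition state is central.

Charges at the two termini, reactant beside saddle point. C6 carries a charge of -0.24 e on C6 at the reactant end of the path and a charge of -0.22 e on C6 at the transition state. C9 carries a charge of 0.07 e on C9 at the reactant end of the path and a charge of 0.11 e on C9 at the transition state.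

Energies to finish. Convention for these notes: what follows is electronic energy at ωB97M-V/def2-TZVP on geometries from B3LYP-D3(BJ)/def2-SVP in the gas phase wherever nothing else is named, with each barrier counted from the minimum at the reactant end of the path. Between the two minima the calculation finds a reaction energy in electronic energy between the minima at the two ends of the path at ωB97M-V/def2-TZVP//B3LYP-D3(BJ)/def2-SVP in the gas phase that comes to 5.7 kcal/mol. The climb to the saddle point is a 53.6 kcal/mol barrier in electronic energy above the minimum at the reactant end of the path at ωB97M-V/def2-TZVP//B3LYP-D3(BJ)/def2-SVP in the gas phase. Against that number, the blind forecast of 42.0 kcal/mol for the barrier in electronic energy above the minimum at the reactant end of the path at ωB97M-V/def2-TZVP//B3LYP-D3(BJ)/def2-SVP in the gas phase came out 11.6 kcal/mol too low.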